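`COC(=O)[C:7]#[N+:2][N-:8]C.c1csc([C:9]#[CH:6])c1`

How do I work out what this ester-bearing molecule does with the alkyne, and how high its barrier is?

We can take that patiently, and read the drawing before we touch any energy. Start with the bonds that have to be made: C7-C9 and N8-C6 form, and the drawing shows no bond that breaks. Here is the step, with the reacting atoms labelled: `COC(=O)[C:7]#[N+:2][N-:8]C.c1csc([C:9]#[CH:6])c1>>COC(=O)[c:7]1[n:2][n:8](C)[cH:6][c:9]1-c1cccs1`.

As drawn, from left to right, this step is a 1,3-dipolar cycloaddition of a nitrile imine to an alkyne.

Look at the left-hand molecule. C7 carries the ester group and is drawn with a triple bond to N2, which bears the positive charge. N2 is joined to N8, which bears the negative charge and a methyl group. In the alkyne, C9 carries the thiophene ring, C6 carries the hydrogen, and C9-C6 is drawn as a triple bond. On the right, C7, N2, N8, C6 and C9 make up a ring of five atoms, with the ester group still on C7, the methyl group on N8 and the thiophene ring on C9. C6 keeps its hydrogen there, and N2 is the ring atom between C7 and N8. C7-N2 and C9-C6 are both ring bonds in that drawing.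

Two things stay open until we walk the path: the place of the transition state and the height of the barrier. We need two conventions for that walk. The bond orders are of Wiberg's kind, in the IAO basis. What follows is electronic energy at B3LYP-D3(BJ)/def2-SVP in the gas phase, with each barrier counted from the complex of the two partners, wherever nothing else is named.

Look at C7 and C9, and at N8 and C6: at 3% of the stretch of the path in which the bonds change, the electronic energy at B3LYP-D3(BJ)/def2-SVP in the gas phase is 10.6 kcal/mol above the complex of the two partners, with C7-C9 at 2.58 Å (bond order 0.07), N8-C6 at 2.56 Å (0.08).

Where does the transition state lie? The transition state is reached at 23% of the stretch of the path in which the bonds change.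

How high is the barrier there? The calculation finds a barrier that comes to 13.5 kcal/mol above the complex of the two partners, in electronic energy at B3LYP-D3(BJ)/def2-SVP in the gas phase. Beside it stands a barrier that comes to 15.2 kcal/mol above the complex of the two partners, in electronic energy at ωB97M-V/def2-TZVP//B3LYP-D3(BJ)/def2-SVP in the gas phase.

Is this transition state early or late? Early or late is judged here by the bond orders: on average the two forming bonds have come 17% of their way at the transition state (early under 40%, late over 60%), which makes it early; the place on the way, in per cent of the stretch, is a second measure.

Now return to the same four atoms, C7 and C9, N8 and C6: at 48% of the stretch of the path in which the bonds change, the electronic energy at B3LYP-D3(BJ)/def2-SVP in the gas phase is 2.1 kcal/mol above the complex of the two partners, with C7-C9 at 1.98 Å (bond order 0.60), N8-C6 at 2.10 Å (0.55).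

From the point at 48% of that stretch the energy has 103.2 kcal/mol yet to fall to the minimum at the product end of the path. The step has a reaction energy of -101.1 kcal/mol between the minima at the two ends of the path, in electronic energy at B3LYP-D3(BJ)/def2-SVP in the gas phase.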